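The forecaster thought first of a dipole adding across a double bond to close a ring. Let us put the two molecules on the board before we follow that thought: partner A is `CC[C:4]#[N+:7][O-:9]`, which bears C4, N7 and O9, and partner B is `O=C/[CH:1]=[CH:5]/Cl`, which bears C1 and C5. The whole step, with its labels, is `CC[C:4]#[N+:7][O-:9].O=C/[CH:1]=[CH:5]/Cl>>CC[C:4]1=[N:7][O:9][C@H:5](Cl)[C@H:1]1C=O`. As drawn, partner A is a chain in which C4 carries an ethyl group and is joined through N7 to O9, with a formal positive charge on N7 and a formal negative charge on O9. In partner B the aldehyde group stands on C1 and the chlorine on C5. Two new bonds are needed, C4-C1 and O9-C5, and the product as drawn is a ring of five atoms.

Now the reasoning from the structures alone. The forecaster reasoned that the aldehyde group pulls electrons out of the double bond, and from that mistook C1 for the more electrophilic end, which in this enal is the far carbon, C5. It thought that the chlorine gives some lone-pair density back to C5, so that C5 would be the less inviting carbon; this is probably mistaken too, since such donation mainly enriches C1. The forecaster mistakenly judged C4 to be the nucleophilic end of the dipole and O9 the weaker nucleophile; in a nitrile oxide the nucleophilic end is the oxygen. From that mistaken picture it expected the carbon-carbon contact to be clearly tighter at the saddle point than the oxygen-carbon contact. For the barrier the forecaster argued that electron-poor alkenes should take up such a dipole readily, and that the chlorine would add some penalty at the oxygen end. It also reasoned that a step in which no bond is broken outright should release energy, and it guessed a central transition state.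

We turn to the optimised saddle point, where the reacting atoms form a ring of five atoms and the enal is s-trans. We take the carbon-carbon contact to begin with, and the geometry shows C4-C1 measuring 2.17 Å at the transition state. The forecast of 2.15 Å for C4-C1 came out 0.02 Å too short, which counts as a hit. Across the ring we find O9-C5 measuring 2.18 Å. For this oxygen end, the forecast of 2.40 Å for O9-C5 came out 0.22 Å too long. For scale, the finished ring has C4-C1 measuring 1.52 Å at the product end of the path and O9-C5 measuring 1.40 Å.

How does the vibration along the path look? The saddle point has a single imaginary frequency of 421i cm-1, and within that motion C4-C1 makes up 59% of the stretching of the two forming bonds in the imaginary mode. In addition, the path runs in one stage.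

Lengths are one way of asking how much bonding is there; bond orders are another. A word on the term: by bond order is meant the Wiberg bond order in the IAO basis, at B3LYP-D3(BJ)/def2-SVP. On that scale the bond order of C4-C1 at the transition state, 0.30, and that of O9-C5, 0.28, are about the same. The alkene bond of partner B appears as C1-C5 with a bond order of 1.48 at the transition state, and inside partner A we have C4-N7 with a bond order of 2.11. On average the two forming bonds stand at 30% of their change in bond order. That brings us to where the saddle point lies on the path: the blind forecast that the transition state would be central does not hold: the saddle point is early.

What does it cost to get there? We fix our convention once: unless something else is named, an energy here is an electronic energy with zero-point energy at ωB97M-V/def2-TZVP on geometries from B3LYP-D3(BJ)/def2-SVP in the gas phase, and a barrier is counted from the complex of the two partners. Splitting the saddle point into its two bent fragments, we see that the electronic distortion energy of partner A at B3LYP-D3(BJ)/def2-SVP in the gas phase, 20.7 kcal/mol, is larger than that of partner B, 5.8 kcal/mol. Against this stands an electronic interaction energy of -20.2 kcal/mol between the two distorted partners at the transition state at B3LYP-D3(BJ)/def2-SVP in the gas phase. From end to end, the calculation gives a -37.5 kcal/mol reaction energy in electronic energy with zero-point energy between the minima at the two ends of the path at ωB97M-V/def2-TZVP//B3LYP-D3(BJ)/def2-SVP in the gas phase. The climb itself comes out as a barrier of 17.5 kcal/mol in electronic energy with zero-point energy above the complex of the two partners at ωB97M-V/def2-TZVP//B3LYP-D3(BJ)/def2-SVP in the gas phase. The blind forecast of 14.0 kcal/mol for the barrier in electronic energy with zero-point energy above the complex of the two partners at ωB97M-V/def2-TZVP//B3LYP-D3(BJ)/def2-SVP in the gas phase came out 3.5 kcal/mol too low.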